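What sits on the reacting atoms? I read it off the drawing: `[cH:11]1[cH:2][cH:4][n:5][n:6][cH:10]1.C/[CH:7]=[CH:9]/C>>C[C@H:7]1[C@@H:4]2[CH:2]=[CH:11][C@@H:10]([N:6]=[N:5]2)[C@@H:9]1C`. The ring has six atoms, and two of them are adjacent nitrogens. C4 is bonded to N5. C10 is bonded to N6. Each of these two carbons carries one hydrogen. C7 and C9 each carry one methyl group, and a double bond joins them. I commit to the bond changes now. Two bonds form: C4-C7 and C10-C9. C7-C9 drops to a single bond. N5-N6 rises to a double bond. C11-C2 rises to a double bond.

The step drawn here, read from left to right, is a Diels-Alder reaction of an azine with an alkene or allene.

From the structures one would expect the main cost to lie in disrupting the delocalized ring. The forecaster argued that a ring with two nitrogens should be less stabilized than a carbocyclic one. The forecaster thought the electron-poor ring would pair well with the dialkyl alkene. This should ease the barrier relative to the all-carbon case. It expected bending the flat ring toward a boat to cost energy before much new bonding was in place. It judged the two methyl groups to be roughly a wash. On the reaction energy, the forecaster reasoned that two sigma bonds replacing two pi bonds should be strongly favorable. It expected the lost ring delocalization and the bicyclic frame to pay part of that back. It concluded that the step would be downhill, though less so than with a simple diene.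

Now I need a number. Energies are given in electronic energy at ωB97M-V/def2-TZVP//B3LYP-D3(BJ)/def2-SVP in the gas phase and a barrier is counted from the separated molecules, unless something else is named. The saddle point sits at a barrier of 27.2 kcal/mol in electronic energy above the separated molecules at ωB97M-V/def2-TZVP//B3LYP-D3(BJ)/def2-SVP in the gas phase. The blind forecast of 30.0 kcal/mol for the barrier in electronic energy above the separated molecules at ωB97M-V/def2-TZVP//B3LYP-D3(BJ)/def2-SVP in the gas phase was 2.8 kcal/mol too high.

Zero-point energy is the vibrational energy a molecule keeps even at absolute zero. I bring that term in and write down a barrier of 29.0 kcal/mol in electronic energy with zero-point energy above the separated molecules at ωB97M-V/def2-TZVP//B3LYP-D3(BJ)/def2-SVP in the gas phase. Going from electronic energy to electronic energy with zero-point energy at B3LYP-D3(BJ)/def2-SVP in the gas phase raises the barrier, counted from the separated molecules, by 1.8 kcal/mol.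

Going from electronic energy to enthalpy at B3LYP-D3(BJ)/def2-SVP in the gas phase moves the barrier, counted from the separated molecules, by 0.8 kcal/mol: the two values count as about the same. I note a barrier of 28.0 kcal/mol in enthalpy above the separated molecules at ωB97M-V/def2-TZVP//B3LYP-D3(BJ)/def2-SVP in the gas phase.

The harmonic treatment brings a barrier of 41.6 kcal/mol in free energy (harmonic, 1 atm) above the separated molecules at ωB97M-V/def2-TZVP//B3LYP-D3(BJ)/def2-SVP in the gas phase. Going from electronic energy to free energy (harmonic, 1 atm) at B3LYP-D3(BJ)/def2-SVP in the gas phase raises the barrier, counted from the separated molecules, by 14.4 kcal/mol. I turn to the low modes and get a barrier of 41.7 kcal/mol in free energy (low modes after Grimme, 1 atm) above the separated molecules at ωB97M-V/def2-TZVP//B3LYP-D3(BJ)/def2-SVP in the gas phase. The standard state comes last. The harmonic case now stands at a barrier of 39.7 kcal/mol in free energy (harmonic, 1 M) above the separated molecules at ωB97M-V/def2-TZVP//B3LYP-D3(BJ)/def2-SVP in the gas phase. The low-mode case gives a barrier of 39.8 kcal/mol in free energy (low modes after Grimme, 1 M) above the separated molecules at ωB97M-V/def2-TZVP//B3LYP-D3(BJ)/def2-SVP in the gas phase.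

Where does the step lead? The path shows a reaction energy that comes to -2.0 kcal/mol in electronic energy between the minima at the two ends of the path at B3LYP-D3(BJ)/def2-SVP in the gas phase. It also shows a reaction energy that comes to -8.0 kcal/mol in electronic energy between the minima at the two ends of the path at ωB97M-V/def2-TZVP//B3LYP-D3(BJ)/def2-SVP in the gas phase. The separate molecules give a reaction energy that comes to -12.1 kcal/mol in electronic energy between the separate, relaxed molecules of the two sides at ωB97M-V/def2-TZVP//B3LYP-D3(BJ)/def2-SVP in the gas phase. The blind forecast of -11.0 kcal/mol for the reaction energy in electronic energy between the separate, relaxed molecules of the two sides at ωB97M-V/def2-TZVP//B3LYP-D3(BJ)/def2-SVP in the gas phase was 1.1 kcal/mol too high, which counts as a hit.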